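The forecaster could see the two structures, the bonds that change, the level, the medium and what was asked. It could see no number of the calculation. I start from the same place and put the reaction down as drawn: `CCOC(=O)C[S:6]C.C1C[CH:4]([Cl:8])C1>>CCOC(=O)C[S@@+:6](C)[CH:4]1CCC1.[Cl-:8]`.

The step drawn here, read from left to right, is a bimolecular alkylation of a sulfide by an alkyl halide to a sulfonium salt.

Partner A is `CCOC(=O)C[S:6]C`, which bears S6, and partner B is `[Cl:8][CH:4]1CCC1`, which bears C4 and Cl8.

I read the structures before anything else. In partner A, S6 carries a methyl group and a methylene group. That methylene is joined to the ester group. Partner B is a ring of four carbons with one chlorine on it. The chlorine is Cl8, and the carbon that bears it is C4. One bond forms, S6-C4. One bond breaks, C4-Cl8. Both partners are neutral as drawn. On the right, S6 has three carbon neighbours and a formal positive charge, and Cl8 stands alone as an anion. That much is plain from the drawing.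

Now I follow the forecaster's reasoning. The forecaster reasoned that S6 would be only a moderate donor. It argued that the ester group would weaken the lone pair further through the methylene. The forecaster thought that a secondary carbon at C4 should cost more than a primary one. It reasoned that the ring would resist the wide angle wanted at C4 on the way through. The forecaster judged chloride a competent but not excellent leaving group. The forecaster concluded that all of these would push the barrier upward. For the geometry, the forecaster pictured a roughly symmetric arrangement around C4, with S6-C4 and C4-Cl8 equally stretched. The forecaster reasoned that the surrounding medium would pull the transition state toward the middle. It concluded that the transition state should be central.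

I leave the forecast there and turn to the calculation. Energies are given in electronic energy at ωB97M-V/def2-TZVP//B3LYP-D3(BJ)/ma-def2-SVP (with p functions on hydrogen) in a conductor-like polarizable continuum model of acetonitrile, unless something else is named, and a barrier is counted from the separated molecules; the geometries were optimised in that medium too.

What kind of path is this? The path runs in one stage, and its saddle point has a single imaginary frequency of 337i cm-1.

How high does that saddle point stand? In the calculation, keeping the structures of the saddle point and of the minima on both sides as B3LYP-D3(BJ)/ma-def2-SVP (with p functions on hydrogen) gave them, the barrier in electronic energy above the separated molecules in a conductor-like polarizable continuum model of acetonitrile is 16.7 kcal/mol at B3LYP-D3(BJ)/ma-def2-SVP (with p functions on hydrogen), 20.1 kcal/mol at B3LYP-D3(BJ)/def2-TZVP, 27.6 kcal/mol at M06-2X/def2-TZVP, 24.8 kcal/mol at PBE0-D3(BJ)/def2-TZVP and 25.8 kcal/mol at ωB97M-V/def2-TZVP. The blind forecast of 32.0 kcal/mol for the barrier in electronic energy above the separated molecules at ωB97M-V/def2-TZVP//B3LYP-D3(BJ)/ma-def2-SVP (with p functions on hydrogen) in a conductor-like polarizable continuum model of acetonitrile came out 6.2 kcal/mol too high.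

I fix the end of the step next. The two sides are separated by a reaction energy in electronic energy between the separate, relaxed molecules of the two sides at ωB97M-V/def2-TZVP//B3LYP-D3(BJ)/ma-def2-SVP (with p functions on hydrogen) in a conductor-like polarizable continuum model of acetonitrile that comes to 3.9 kcal/mol.

What does each partner pay at the saddle point? Partner A needs 0.2 kcal/mol of electronic energy to distort partner A into its transition-state shape at B3LYP-D3(BJ)/ma-def2-SVP (with p functions on hydrogen) in a conductor-like polarizable continuum model of acetonitrile. Partner B needs 29.4 kcal/mol of electronic energy to distort partner B into its transition-state shape at B3LYP-D3(BJ)/ma-def2-SVP (with p functions on hydrogen) in a conductor-like polarizable continuum model of acetonitrile. Against these stands an electronic interaction energy of -13.0 kcal/mol between the two distorted partners at the transition state at B3LYP-D3(BJ)/ma-def2-SVP (with p functions on hydrogen) in a conductor-like polarizable continuum model of acetonitrile.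

Now the frontier orbitals. The calculation places the HOMO of partner A at -6.5 eV at B3LYP-D3(BJ)/ma-def2-SVP (with p functions on hydrogen) and the LUMO of partner B at 0.1 eV at B3LYP-D3(BJ)/ma-def2-SVP (with p functions on hydrogen). The gap from the HOMO of partner B to the LUMO of partner A at B3LYP-D3(BJ)/ma-def2-SVP (with p functions on hydrogen), 7.3 eV, is larger than the gap from the HOMO of partner A to the LUMO of partner B at B3LYP-D3(BJ)/ma-def2-SVP (with p functions on hydrogen), 6.7 eV.

Where does the charge go? By bond order is meant the Wiberg bond order in the IAO basis, by charge the IAO charge, at B3LYP-D3(BJ)/ma-def2-SVP (with p functions on hydrogen). At the sulfur I note S6 with a charge of 0.08 e at the reactant end of the path and S6 with a charge of 0.25 e at the transition state. At the chlorine I note Cl8 with a charge of -0.19 e at the reactant end of the path and Cl8 with a charge of -0.76 e at the transition state. Counted by molecule, partner A has given up 0.25 e of charge at the transition state, and partner B has taken up 0.25 e of charge at the transition state.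

I take the lengths one bond at a time. For the breaking bond, the optimised structures have C4-Cl8 measuring 1.83 Å at the reactant end of the path and C4-Cl8 measuring 2.60 Å at the transition state. The forecast of 2.45 Å for C4-Cl8 came out 0.15 Å too short, which counts as a hit.

Now the forming bond. The path has S6-C4 measuring 1.83 Å at the product end of the path and S6-C4 measuring 2.63 Å at the transition state. The forecast of 2.45 Å for S6-C4 came out 0.18 Å too short.

One question remains: how far has each bond come at the saddle point? The computed structure carries a bond order of 0.31 for S6-C4 and a bond order of 0.30 for C4-Cl8. S6-C4 has covered 33% of the way to its product bond order, and C4-Cl8 has covered 68% of the way to its product bond order. In the motion across the saddle, of the stretching of the two forming and breaking bonds in the imaginary mode, S6-C4 makes up 50%. On average the two forming and breaking bonds stand at 51% of their change in bond order at the transition state. The blind forecast that the transition state would be central holds: the transition state is central.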